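In `CC(=O)[N-:5][N+:3](C)=[CH2:4].C[Se][CH:7]=[CH2:9]>>C[Se][C@H:7]1[CH2:4][N:3](C)[N:5](C(C)=O)[CH2:9]1`, an acetyl group sits on N5, a methyl group sits on N3, and C4 is a methylene end with two hydrogens and no other substituent. The left-hand partner is an azomethine imine: N5 carries the formal negative charge, N3 carries the formal positive charge, and N3 is joined to C4 by a double bond. The chain C4, N3, N5 therefore has a carbon at one end and a nitrogen at the other, and the carbonyl carbon of the acetyl group stands directly next to that nitrogen. The right-hand partner is a vinyl selenide. Its selenium, which also bears a methyl group, is bonded directly to C7, and C7 is joined by a double bond to C9, a methylene end with two hydrogens.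

The drawing of the product states which ends meet. C4-C7 forms and N5-C9 forms, so the selenium-bearing carbon ends up bonded to the carbon of the chain, and the unsubstituted methylene end ends up bonded to the acylated nitrogen. C4-N3 drops to a single bond, and C7-C9 drops to a single bond. The product `C[Se][C@H:7]1[CH2:4][N:3](C)[N:5](C(C)=O)[CH2:9]1` is a five-membered ring with two adjacent nitrogens. Going round it, one meets C7, C4, N3, N5 and C9, and then C7 again. The acetyl group stays on N5, the methyl group stays on N3, and the methylselanyl group stays on C7, which is the one stereocentre drawn. What the structures settle is connectivity, and nothing beyond it. This discussion concerns one saddle point, the exo transition state of this step.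

Each number in a solvent rests on single points at the gas-phase geometries, in electronic energy at B3LYP-D3(BJ)/def2-SVP, and is set against the gas phase; the barrier is counted from the complex of the two partners; up to 0.5 kcal/mol counts as about the same. For this step the calculation finds a barrier of 13.0 kcal/mol in the gas phase. In the conductor-like model acetonitrile raises the barrier by 0.5 kcal/mol and toluene raises it by 0.3 kcal/mol: both count as about the same as in the gas phase. In SMD acetonitrile raises the barrier by 0.2 kcal/mol and toluene raises it by 0.1 kcal/mol: both count as about the same as in the gas phase. Which of the two continuum models is used, the conductor-like one or SMD, moves the barrier by no more than 0.5 kcal/mol for either solvent. The charges are IAO charges. The labelled atoms are the methylene carbon C4, the two nitrogens N3 and N5, and the two alkene carbons C7 and C9; at them C4-C7 and N5-C9 form, and C4-N3 and C7-C9 drop to single bonds. At the transition state the labelled atoms bear 0.25 e less charge, signs aside, than at the reactant end of the path. Of every 100 steps computed alike whose labelled atoms bear over 0.10 e less charge, signs aside, at the transition state, acetonitrile in the conductor-like model lowers the barrier in 31, leaves it about the same in 36 and raises it in 33: this step is one of the 36 with about the same barrier; in SMD acetonitrile leaves this step's barrier about the same.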